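The bonds to be made and broken carry the atom labels of the reaction as drawn: `CCC[CH2:5][OH:6].C[C@H](F)[CH:9]=[O:8]>>CCC[CH:5]=[O:6].C[C@H](F)[CH2:9][OH:8]`. The step drawn here, read from left to right, is an uncatalysed transfer of two hydrogens from an alcohol to a carbonyl group. The alcohol is `CCC[CH2:5][OH:6]`, and the carbonyl compound is the aldehyde `C[C@H](F)[CH:9]=[O:8]`. In the alcohol, C5 bears O6, H5, a second hydrogen and an unbranched propyl chain, and O6 bears H6. C5 carries no heteroatom other than O6. In the aldehyde, C9 bears O8 through a double bond, one hydrogen and a neighbouring carbon. That neighbouring carbon is a stereocentre as drawn, with a fluorine, a methyl group and a hydrogen on it. The bonds H5-C9 and H6-O8 form. The bonds H5-C5 and O6-H6 break. H5 passes from C5 to C9, and H6 passes from O6 to O8. C5-O6 rises to a double bond, and C9-O8 drops to a single bond. The products are the aldehyde butanal, `CCC[CH:5]=[O:6]`, and the fluorinated alcohol `C[C@H](F)[CH2:9][OH:8]`. All barriers rest on electronic energies from B3LYP-D3(BJ)/def2-SVP; the zero of every barrier is the separated molecules; a solvent model enters by single points alone, on the geometries optimised in the gas phase. This step's barrier stands at 16.4 kcal/mol in the gas phase and at 18.4 kcal/mol in a conductor-like polarizable continuum model of acetonitrile: a change of +2.0 kcal/mol. Looking at all 249 counted steps of this class, the median shift of the barrier is +2.4 kcal/mol; eight of ten lie between +1.7 kcal/mol and +3.0 kcal/mol; this step is one of the counted; it lies within that span. Where a further step of this class comes in, to get the barrier in the conductor-like model of acetonitrile, add 2.4 kcal/mol to the one in the gas phase, the margin being 0.7 kcal/mol, the span's greatest distance from the median; the margin is on the shift alone, not on how true the continuum model is. For the step at hand, 16.4 kcal/mol plus 2.4 kcal/mol gives 18.8 kcal/mol; the barrier computed in the conductor-like model of acetonitrile is 18.4 kcal/mol; the gap, 0.4 kcal/mol, lies inside the margin; the barrier in the gas phase, left as it is, lies 2.0 kcal/mol from the value computed in the conductor-like model of acetonitrile. This step's gas-phase barrier is better taken from ωB97M-V/def2-TZVP, which on the same geometries gives 24.9 kcal/mol.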